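`c1ccc([C:1]#[N+:7][CH2-:8])cc1.C/[CH:3]=[CH:5]\OC(F)(F)F`

Three groups sit at the reacting carbons as drawn: a phenyl ring on C1, a methyl group on C3 and a trifluoromethoxy group on C5. The reaction reads `c1ccc([C:1]#[N+:7][CH2-:8])cc1.C/[CH:3]=[CH:5]\OC(F)(F)F>>C[C@H:3]1[C:1](c2ccccc2)=[N:7][CH2:8][C@H:5]1OC(F)(F)F`. The step drawn here, read from left to right, is a 1,3-dipolar cycloaddition of a nitrile ylide to an alkene. In the ylide `[CH2-:8][N+:7]#[C:1]c1ccccc1`, the three-atom chain runs C1, N7, C8. A triple bond joins C1 to N7, N7 carries a formal positive charge, and C8 is a methylene end with a formal negative charge. C1 bears the phenyl ring and no hydrogen. In the alkene `C/[CH:3]=[CH:5]\OC(F)(F)F`, a double bond joins C3 to C5, and each of these carbons bears one hydrogen. The methyl group and the oxygen of the trifluoromethoxy group are drawn on the same side of that double bond. Two bonds form: C1-C3 joins the phenyl-bearing end of the ylide to the methyl-bearing alkene carbon, and C8-C5 joins the methylene end to the oxygen-bearing alkene carbon. C3-C5 drops to a single bond. The product `C[C@H:3]1[C:1](c2ccccc2)=[N:7][CH2:8][C@H:5]1OC(F)(F)F` has a new five-membered ring made of C1, N7, C8, C5 and C3, and it carries no formal charges. The triple bond of the ylide appears in this ring as a carbon-nitrogen double bond. C8 is now a ring methylene, and C3 and C5 are now stereocentres, each with one hydrogen. In the steps of this class two molecules meet at the saddle point; either barrier is a height above the separated molecules; energies, harmonic frequencies and geometries are from B3LYP-D3(BJ)/def2-SVP, each gas ideal, 1 atm, 298.15 K. From electronic to Gibbs free energy a barrier adds three changes: zero-point energy, thermal enthalpy, and entropy times minus the temperature. The correction of +14.0 kcal/mol carries this step's electronic barrier, 4.7 kcal/mol, to the barrier in free energy, 18.7 kcal/mol. At the saddle point the two partners travel and tumble as one body; the free motion that is lost shows in the entropy term, +13.5 kcal/mol by itself. A median correction of +13.2 kcal/mol comes from 250 counted steps of the class; the range +12.6 kcal/mol to +13.9 kcal/mol covers four of five; the step told here lies over that range. Once 13.2 kcal/mol was added, the electronic barrier came within the margin, 0.7 kcal/mol, of the barrier in free energy in at least four of five counted steps; estimate a further step likewise. Tried on this step: 4.7 kcal/mol and 13.2 kcal/mol add up to 17.9 kcal/mol; the calculation gives 18.7 kcal/mol: 0.8 kcal/mol off, outside the margin.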